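`CC(=O)OC[C:4]1=[CH:9][C@H:8](C)[S:1](=O)(=O)[CH2:7]1`

Draw the two reactants and you see a five-membered ring with sulfur, carrying its two oxygens, between C7 and C8. C8 carries a methyl group, C4 and C9 share the ring double bond, and C7 is a plain methylene. C8-S1 and C7-S1 break, sulfur dioxide leaves, C4-C7 and C8-C9 rise to double bonds and C9-C4 drops to a single bond, so the ring opens to a diene. The one thing that differs is the group on C4: acetoxymethyl in `CC(=O)OC[C:4]1=[CH:9][C@H:8](C)[S:1](=O)(=O)[CH2:7]1`, cyclobutyl in `C[C@H:8]1[CH:9]=[C:4](C2CCC2)[CH2:7][S:1]1(=O)=O`. That group sits on neither carbon that loses sulfur, but C4 is next to C7.

The forecaster reasoned that both groups would act only from a distance. The forecaster expected a simple alkyl group like cyclobutyl to support the electron delocalization developing around C4 and C7. It reasoned that the ester oxygen of the acetoxymethyl group would pull density away. The forecaster expected the cyclobutyl member to have the lower barrier, and it expected the gap between the two to be small.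

Unless something else is named, an energy here is an electronic energy at ωB97M-V/def2-TZVP on geometries from B3LYP-D3(BJ)/def2-SVP in the gas phase, and a barrier is counted from the reactant at its lowest located minimum. On the pair of barriers: the blind forecast that the cyclobutyl member would have the lower barrier does not hold: the barrier in electronic energy above the reactant at its lowest located minimum at ωB97M-V/def2-TZVP//B3LYP-D3(BJ)/def2-SVP in the gas phase for the acetoxymethyl member, 30.7 kcal/mol, is lower than that for the cyclobutyl member, 34.5 kcal/mol. Set side by side, the barrier in electronic energy above the reactant at its lowest located minimum at ωB97M-V/def2-TZVP//B3LYP-D3(BJ)/def2-SVP in the gas phase of the cyclobutyl member lies 3.8 kcal/mol above that of the acetoxymethyl member. The blind forecast of 1.2 kcal/mol for the gap by which the cyclobutyl member would lie below the other, both barriers taken in electronic energy above the reactant at its lowest located minimum at ωB97M-V/def2-TZVP//B3LYP-D3(BJ)/def2-SVP in the gas phase, came out 5.0 kcal/mol too large.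

Now the transition states. C7 is the ring carbon joined to C4. The bond to ask about next is C7-S1. C7-S1 at the transition state of the cyclobutyl member, 2.13 Å, is shorter than that bond at the transition state of the acetoxymethyl member, 2.22 Å. The other bond to sulfur is C8-S1, on the carbon with the methyl group. C8-S1 at the transition state of the cyclobutyl member, 2.48 Å, is longer than that bond at the transition state of the acetoxymethyl member, 2.40 Å. Each structure can also be read on its own: C7-S1 at the transition state of the acetoxymethyl member, 2.22 Å, is shorter than C8-S1, 2.40 Å, and C8-S1 at the transition state of the cyclobutyl member, 2.48 Å, is longer than C7-S1, 2.13 Å.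

How far has each bond gone on its way to breaking? Bond orders are Wiberg bond orders in the IAO basis, at B3LYP-D3(BJ)/def2-SVP. At the transition state of the cyclobutyl member, C7-S1 is less advanced than C8-S1. Across the pair, the two members are about the same in the share of its change in bond order that C8-S1 has made and the share of its change in bond order that C7-S1 has made, all at the transition state. On where the saddle point lies along the path, the transition state is central in both members.

The step ends with the diene and sulfur dioxide apart: the reaction energy in electronic energy between the separate, relaxed molecules of the two sides at ωB97M-V/def2-TZVP//B3LYP-D3(BJ)/def2-SVP in the gas phase for the cyclobutyl member, 18.8 kcal/mol, is higher than that for the acetoxymethyl member, 17.7 kcal/mol. A second pair of barriers comes from the method used for the geometries: the barrier in electronic energy above the reactant at its lowest located minimum at B3LYP-D3(BJ)/def2-SVP in the gas phase for the cyclobutyl member, 19.7 kcal/mol, is higher than that for the acetoxymethyl member, 16.2 kcal/mol.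

Does the C7-S1 distance at the transition state go along with the barrier here?

In this pair the lower barrier in electronic energy above the reactant at its lowest located minimum at ωB97M-V/def2-TZVP//B3LYP-D3(BJ)/def2-SVP in the gas phase goes with the longer C7-S1 distance at the transition state.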